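Which bonds have to be made and broken in `C[c:9]1[n:5][n:2][n:6](-c2cccc(-c3ccc(F)cc3)c2)[n:7]1>>C[C:9]#[N+:7][N-:6]c1cccc(-c2ccc(F)cc2)c1.[N:5]#[N:2]`? Two bonds break, C9-N5 and N6-N2, and no bond forms between atoms that were apart. What does that do to the ring? Walk round it as drawn: C9, N5, N2, N6, N7, with N7 bonded back to C9. That is a ring of five atoms, one carbon and four nitrogens, a tetrazole. C9 carries the methyl group. N6 carries the aryl substituent, a phenyl ring whose meta position bears a para-fluorophenyl group.

Now make the two cuts with your pencil. What comes away? N5 and N2 are bonded to each other and lose their links to the rest of the ring, so they leave as one molecule, dinitrogen, with N2-N5 drawn as a triple bond. What stays behind? You have an open chain of three heavy atoms, C9, N7 and N6, with the methyl group at one end and the aryl substituent at the other. In this fragment C9-N7 is drawn as a triple bond, N7 has a positive formal charge and N6 a negative one: a nitrile imine, neutral overall. Nothing in the methyl group or in the aryl substituent changes, and N6 stays bonded to N7. One ring therefore gives two molecules, and every bond on your list lies inside the ring as drawn.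

How high does the calculation put the saddle point between the ring and these two fragments?

Each number in a solvent rests on single points at the gas-phase geometries, in electronic energy at B3LYP-D3(BJ)/def2-SVP, and is set against the gas phase; the barrier is counted from the minimum at the reactant end of the path; up to 0.5 kcal/mol counts as about the same. The calculation gives a barrier of 39.1 kcal/mol in the gas phase for this step. C9 carries the methyl group on both sides of the arrow. For acetonitrile, the conductor-like model raises the barrier by 0.9 kcal/mol; SMD raises it by 1.7 kcal/mol. N6 carries the aryl substituent on both sides of the arrow. For toluene, the conductor-like model raises the barrier by 0.6 kcal/mol; SMD raises it by 1.3 kcal/mol. Between the two solvents in the conductor-like model the barrier differs by 0.3 kcal/mol, which counts as about the same. Charges are IAO charges. The labelled atoms are C9, N5, N2, N6 and N7, the ring atoms as drawn: at them C9-N5 and N6-N2 break, and C9-N7 and N2-N5 are the bonds drawn as triple bonds in the products. At the transition state the labelled atoms bear 0.49 e less charge, signs aside, than at the reactant end of the path. Take 100 steps computed alike whose labelled atoms bear over 0.10 e less charge, signs aside, at the transition state: acetonitrile in the conductor-like model lowers the barrier in 31 of them, leaves it about the same in 35 and raises it in 34; this step is among the 34 with the higher barrier; in SMD acetonitrile raises this step's barrier.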